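What happens to the atoms in this step, and how high is its barrier?

On the left of `C/C=[C:6](/O)[CH:8](N)[C-:4]=[NH2+:9]>>C/C=[C:6](O)\[C:4]([NH2:9])=[CH:8]/N`, C6 carries a hydroxyl group and a double bond to a carbon that bears the methyl group, and its single bond runs to C8. C8 holds one hydrogen and an amino group, and it is joined to C4. C4 carries a formal negative charge and is double-bonded to N9, which carries a formal positive charge and two hydrogens, and that leaves the open-chain molecule neutral overall. The bonds that change in this step: a carbon-carbon bond forms, a carbon-carbon bond breaks, a carbon-carbon single bond becomes a double bond and a carbon-nitrogen double bond becomes a single bond; the members of its class, steps that start from one molecule, drawn from a public data set and recomputed here, share this pattern. The class takes in which changing bonds share an atom and leaves out all else in a structure; in size the members go up to 9 non-hydrogen atoms.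

C6 changes its partner here: C6-C8 breaks and C6-C4 forms in the same step. C4-C8 rises to a double bond and C4-N9 drops to a single bond. At the saddle point C4, C6 and C8 form a three-membered ring, and N9 lies outside it. In the product, `C/C=[C:6](O)\[C:4]([NH2:9])=[CH:8]/N`, neither C4 nor N9 carries a formal charge: N9 is now an amino group on C4, which also bears C6, and C8 now has C4 as its only carbon neighbour.

The two barriers told here count from the minimum at the reactant end of the path; in this class one molecule passes through the saddle point; all at B3LYP-D3(BJ)/def2-SVP in the gas phase, the geometries and harmonic frequencies too. No vibration is ever at rest; what all of them keep at absolute zero is the zero-point energy, and its change enters the barrier. This step has an electronic barrier of 21.5 kcal/mol; with zero-point energy it stands at 19.5 kcal/mol: a correction of -2.0 kcal/mol. Counted over 114 of the class's steps, the correction has a median of -1.7 kcal/mol; the middle four fifths reach from -2.2 kcal/mol to -1.3 kcal/mol; the step told here lies inside that range. The rule to carry over: electronic barrier less 1.7 kcal/mol gives the barrier with zero-point energy, within 0.5 kcal/mol for at least four in five counted steps. For this step the median correction gives 19.8 kcal/mol, the computed barrier 19.5 kcal/mol: a gap of 0.3 kcal/mol, inside the margin.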